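`C1CC[C:9]([CH:5]=[O:6])=[C:3]([CH3:8])C1>>C1CC/[C:9](=[CH:5]/[OH:6])[C:3](=[CH2:8])C1`

`c1coc([C:5]([C:9]2=[C:3]([CH3:8])CCCC2)=[O:6])c1>>c1coc(/[C:5](=[C:9]2\CCCC[C:3]2=[CH2:8])[OH:6])c1`

Each of the two reactions drawn here, read from left to right, is a [1,5] sigmatropic shift of hydrogen from a methyl group, cis to the carbonyl group, to the oxygen of an enone or enal, giving a dienol.

Both reactions share one frame: a six-membered carbon ring with one double bond in it, one of whose alkene carbons carries a methyl group and the other a carbonyl group. In both, the ring double bond is C3-C9, C8 is the methyl carbon on C3, and C5 is the carbonyl carbon on C9, with O6 as its oxygen. H8-C8 breaks and H8-O6 forms. In the same step, C8-C3 rises to a double bond and C9-C5 rises to a double bond, while C3-C9 drops to a single bond and C5-O6 drops to a single bond. The hydrogen member starts from an enal, in which C5 bears a hydrogen atom. The 2-furyl member starts from an enone, in which C5 bears a furan ring, joined through the ring carbon next to the furan oxygen. That group on C5 is the one change between the members. It stands directly on a reacting atom: C5 is bonded to C9 and to O6, and O6 is the atom that receives H8. Each product is a dienol, with a methylene group at C3 and a hydroxyl group, O6 with the former H8, on C5.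

No lower barrier is named where the two lie within 1.0 kcal/mol; electronic energy and the level B3LYP-D3(BJ)/def2-SVP apply to every barrier here; both media use one set of geometries, optimised in the gas phase; the zero of both barriers is the reactant at its lowest located minimum.

The hydrogen member's barrier stands at 30.2 kcal/mol and the 2-furyl member's at 27.2 kcal/mol in the gas phase; the gap is 3.0 kcal/mol, and the lower barrier is the 2-furyl member's.

In a conductor-like polarizable continuum model of acetonitrile, the hydrogen member has a barrier of 32.1 kcal/mol and the 2-furyl member one of 28.7 kcal/mol, a gap of 3.4 kcal/mol with the 2-furyl member as the lower.

The hydrogen member's barrier moves by +1.9 kcal/mol from the gas phase to the conductor-like model of acetonitrile, the 2-furyl member's by +1.5 kcal/mol; taken as the 2-furyl member's barrier less the hydrogen member's, the gap is -3.0 kcal/mol in the gas phase and -3.4 kcal/mol in the conductor-like model of acetonitrile, a move of 0.4 kcal/mol.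

For the 199 pairs counted in this class, which 138 reactions make up, 1.2 kcal/mol is the median size of a barrier's move and 0.2 kcal/mol that of a gap's; eight of ten gaps move by 0.5 kcal/mol or less; taken over the 77 pairs whose gap is called in the gas phase: the same order in the conductor-like model of acetonitrile in 65, the other order in none, too close to call in 12; the class's count takes in this pair too.

Should a further pair of this class come up, the gap in the conductor-like model of acetonitrile is estimated as the gap in the gas phase, plus or minus 0.5 kcal/mol in eight cases of ten; a barrier by itself moves by 1.2 kcal/mol in the median, at least twice as far as a gap (0.2 kcal/mol); what is counted is what the change of medium does to a pair's gap, not the error of the continuum model.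

With 0.4 kcal/mol, the move of this pair's gap lies within the allowance of 0.5 kcal/mol; the 2-furyl member has the lower barrier in the gas phase and in the conductor-like model of acetonitrile alike: the order holds.

How often such an estimate holds was counted on some computed cases of the class; for further cases it may hold less often.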